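Begin with the bonds that change, and keep your eye on the labels as you read this step.

`[Rh+2:1]<-1<-2<-3<-4(<-[cH]5[cH-]1[cH]2[cH]3[cH]45)([O:4]C(C(C)(C)C)=[O:2])<-[n:5]1c(cc(-c2cccc(O)c2)cc1-c1nccc[cH:6]1)-c1ccccc1>>[Rh+2:1]<-1<-2<-3<-45(<-[cH]6[cH]4[cH-]3[cH]2[cH]61)(<-[n:5]1c(-c2nccc[c:6]25)cc(cc1-c1ccccc1)-c1cc(ccc1)O)<-[O:4]=C(C(C)(C)C)[OH:2]`

As drawn, Rh1-C6 and H6-O2 form, and C6-H6 breaks. Behind the energies and coordinates stands a neural network potential, OrbMol v2. What sits on the metal? In the starting complex Rh1 carries cyclopentadienyl and pivalate, and N5 of the central pyridine ring is bonded there too. The pivalate holds Rh1 through O4, with O2 left free. An outer pyridine ring hangs on a carbon beside N5 and carries H6 on C6, a phenyl ring sits on the other carbon beside N5, and a hydroxyphenyl group stands opposite N5 on the central ring. The drawing omits it, but at the start C6 is in contact with Rh1. The complex bears a single positive charge, and no counterion was included. In kind, the step is a metalation of an aromatic carbon by rhodium, with the proton passed to a bound carboxylate.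

The forecast was a blind one: the forecaster had a note on the starting form, the drawing and the kind of step, and no number. It read the ring bearing C6 as a second pyridine joined to the central one through the carbon beside its nitrogen, which made this a rollover metalation: the outer nitrogen pointed away from rhodium, and C6 closed a five-membered ring with Rh1 and N5. It judged the start already organised, with C6 touching the metal and O2 aimed at H6, so the main costs were stretching C6-H6 and turning the carboxylate. The small, unsubstituted cyclopentadienyl ring left the cationic metal electrophilic, the electron-poor pyridine made H6 fairly acidic and pivalate was a reasonably strong internal base, so it settled on a low barrier, tempered by the phenyl group beside N5, which added crowding and strained the ring closure. It expected a modestly downhill step, since the strong bond from rhodium to an electron-poor aryl carbon was offset in part by chelate strain and by the neutral acid holding the metal through O4 more weakly than carboxylate did. At the transition state it pictured a proton shift with the metal-carbon bond almost formed and C6-H6 clearly stretched, the proton roughly midway to O2.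

What did the calculation find for the new metal bond? Rh1-C6 moves from 2.50 Å through 2.21 Å at the top to 2.02 Å. The guess of 2.19 Å for Rh1-C6 in the transition structure turned out 0.02 Å too short. And what happens to the proton? At the outset C6-H6 is 1.08 Å, at the top 1.26 Å, and H6-O2 goes from 1.42 Å at the top to 0.98 Å at the finish. The forecast of 1.36 Å for C6-H6 at the transition state proved 0.10 Å too long. The angle C6-H6-O2 is 164° at the top, and the angle O4-Rh1-C6 is 99° at the top. Rh1-N5 reads 2.10 Å at the top, against 2.11 Å at the outset and 2.12 Å at the finish, and Rh1-O4 runs from 2.04 Å through 2.08 Å at the top to 2.15 Å. The angle N5-Rh1-C6 runs from 79° at the top to 80° at the finish.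

Now turn to the energies. OrbMol v2 approximates ωB97M-V/def2-TZVPD, and a small network taught at that level on like steps corrected the electronic energies. Electronic energies hold no zero-point energy, and a hydrogen moves in this step. Counting starts at the starting form, with gas-phase electronic energy. This step carries a barrier that comes to 8.8 kcal/mol. A single initial conformer stands behind the barrier. The barrier counts from the form with one free carboxylate arm, not from the chelate. For the barrier the guess came to 10.0 kcal/mol, 1.2 kcal/mol too high. Where does the step end? The second minimum sits 12.7 kcal/mol below the first. On end minus start the forecaster named -3.0 kcal/mol, which is 9.7 kcal/mol too high. The same profile gives 21.5 kcal/mol for the reverse step.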